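`c1cc([C:7]([CH:5]=[C:4]=[O:10])=[O:3])co1.C[C:2]#[CH:1]`

O3-C2 and C4-C1 are the two bonds to make, and the reaction as drawn is `c1cc([C:7]([CH:5]=[C:4]=[O:10])=[O:3])co1.C[C:2]#[CH:1]>>C[c:2]1[o:3][c:7](-c2ccoc2)[cH:5][c:4](=[O:10])[cH:1]1`. The step drawn here, read from left to right, is a [4+2] cycloaddition of an alpha-oxoketene with an alkyne to a 4H-pyran-4-one. The left side holds two molecules. One, `[O:10]=[C:4]=[CH:5][C:7](=[O:3])c1ccoc1`, is a ketene: C4 carries O10 and is double-bonded to C5, C5 bears one hydrogen and is joined to C7, and C7 is a ketone carbon with O3 on it. C7 also carries a furan ring, attached through a ring carbon one atom removed from the ring oxygen. The other, `[CH:1]#[C:2]C`, is propyne, with a triple bond C2-C1; C2 carries the methyl group and C1 a hydrogen. On the right stands one molecule, `C[c:2]1[cH:1][c:4](=[O:10])[cH:5][c:7](-c2ccoc2)[o:3]1`, with a six-membered ring of O3, C7, C5, C4, C1 and C2. O3-C2 is a new bond, as is C4-C1, and no pair of bonded atoms comes apart. O3-C7 drops to a single bond, C5-C4 drops to a single bond, and C7-C5 rises to a double bond. C2-C1 drops to a double bond. In the ring, O3 has C2 with its methyl group on one side and C7 with its furan ring on the other, and C4 is the ketone carbon. By reaction energy is meant the difference between the separate, relaxed molecules of the two sides; all energies are electronic energies in the gas phase; both levels are run on one set of geometries, from B3LYP-D3(BJ)/def2-SVP. From B3LYP/def2-SVP to B3LYP-D3(BJ)/def2-SVP this step's reaction energy goes from -58.4 kcal/mol to -64.1 kcal/mol; the shift is -5.7 kcal/mol. Over 277 counted steps of this class, shifts run from -7.2 kcal/mol to -4.8 kcal/mol in eight cases of ten, with a median of -6.0 kcal/mol; this step is among those counted and lies inside that span. On a further step of the class, the class's rule gives that step's reaction energy at B3LYP-D3(BJ)/def2-SVP as the one at B3LYP/def2-SVP less 6.0 kcal/mol, give or take 1.2 kcal/mol, as far as that span reaches from the median; such a margin covers the move from one level to the other and says nothing of the error left at the second. Worked on this step, -58.4 kcal/mol less 6.0 kcal/mol makes -64.4 kcal/mol, against -64.1 kcal/mol at B3LYP-D3(BJ)/def2-SVP; the difference, 0.3 kcal/mol, is inside the margin.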